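A chlorine atom and a pyridyl group sit on neighbouring carbons of a four-membered ring, and a carbonyl group stands next to the chlorine-bearing carbon: `O=[C:6]1[CH:7]=[C:8](c2ccccn2)[C@@H:2]1Cl>>O=[C:6]=[CH:7]/[C:8](c1ccccn1)=[CH:2]\Cl`. The step drawn here, read from left to right, is an electrocyclic ring opening of a cyclobutenone to a vinylketene.

In the cyclobutenone the ring runs through C6, C7, C8 and C2. C6 is the carbonyl carbon, and its two ring bonds go to C7 and C2. C7 carries one hydrogen and is joined to C8 by the carbon-carbon double bond of the ring. C8 carries the pyridyl group, attached through the pyridine carbon next to the pyridine nitrogen, and that nitrogen stands two bonds from C8. C2 is the saturated ring carbon: it carries a hydrogen and the chlorine, and with four different neighbours it is the one stereocentre of the drawing.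

Four bonds change between the two structures. C6-C2 breaks, and the ring opens between the carbonyl carbon and the chlorine-bearing carbon. C6-C7 rises to a double bond. C7-C8 drops to a single bond. C8-C2 rises to a double bond. The bonds to the chlorine, to the pyridyl group and to the carbonyl oxygen stand outside this list of changes.

The product `O=[C:6]=[CH:7]/[C:8](=[CH:2]\Cl)c1ccccn1` holds a ketene at C6 and C7 and a new carbon-carbon double bond between C8 and C2, and the stereocentre is gone. As drawn, the chlorine on C2 and the atom C7 lie on the same side of that new double bond, with the pyridyl group on C8 on the opposite side.

B3LYP-D3(BJ)/def2-SVP for energies, geometries and harmonic frequencies alike, an ideal gas at 298.15 K and 1 atm; in this class one molecule passes through the saddle point, and barriers count from the reactant at its lowest located minimum. Added here are the changes in zero-point energy and thermal enthalpy and the entropy term, which is minus the temperature times the change in entropy. A correction of -1.9 kcal/mol leads from 33.5 kcal/mol in electronic energy to 31.6 kcal/mol in free energy. By itself the entropy term is -0.2 kcal/mol: on one molecule's way to the saddle point, translation and nearly all rotation stay as they were. In the 606 reactions counted for this class the median correction is -1.8 kcal/mol, four in five from -2.4 kcal/mol to -1.3 kcal/mol; here it lies inside that range. For a further reaction of the class: its electronic barrier less 1.8 kcal/mol, margin 0.6 kcal/mol: enough in at least four of five counted reactions. Here: 31.7 kcal/mol with the median correction, 31.6 kcal/mol by the calculation: 0.1 kcal/mol apart, inside the margin.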